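Across `c1ccc([C:1]#[N+:4][N-:6][C:2](c2ccco2)=[O:9])cc1>>c1ccc(-[c:1]2[o:9][c:2](-c3ccco3)[n:6][n:4]2)cc1`, one bond has to be made, C1-O9, and none has to be broken outright, while three others change their order as drawn: N6-C2, C1-N4 and C2-O9.

The step drawn here, read from left to right, is a ring closure of an N-acyl nitrile imine to a 1,3,4-oxadiazole.

In the reactant the open chain runs from C1 through N4 and N6 to C2 and on to O9. C1 is joined to N4 by a triple bond, and N4 carries the formal positive charge. N6 carries the formal negative charge and is singly bonded to N4 on one side and to C2 on the other. C2 is the carbon of a carbonyl group, with O9 as its oxygen. C1 and O9 are the two ends of the chain, so the new bond closes a ring.

Taken bond by bond, the drawings say this. C1-O9 forms, joining the carbon at one end of the chain to the carbonyl oxygen at the other. C2-O9 drops to a single bond. N6-C2 rises to a double bond. C1-N4 is a triple bond in the reactant and a double bond in the product. The bond between the two nitrogens is drawn single on both sides. Both formal charges are gone in the product, which is drawn neutral at every atom. Its new ring has five members: one oxygen, two nitrogens and two carbons.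

C1 bears a phenyl ring, which stays on that carbon from reactant to product. C2 bears a furan ring, attached through the ring carbon next to the furan oxygen, and it stays in place as well. N4 and N6 bear no substituent, and in the reactant O9 is bonded to C2 alone. None of the five reacting atoms bears a hydrogen, so no hydrogen moves in this step. In the product the phenyl and furan rings stand on C1 and C2, the two carbons of the new ring, with O9 between those carbons on one side and N4 and N6 on the other. Every atom of the reactant is still present in the product, and the two are isomers.

How far a bond has come means the share that it has made of its change in Wiberg bond order between the path's two ends; energies are electronic, at B3LYP-D3(BJ)/def2-SVP, in the gas phase, counted from the minimum at the reactant end of the path. This step's barrier is 7.0 kcal/mol and its reaction energy -30.8 kcal/mol. At the saddle point C1-O9 measures 2.30 Å (bond order 0.21). The forming bond has come 17% of its way at the saddle point; the 44 steps of its class computed alike show a median of 16%, eight of ten between 16% and 17%: this step lies at the upper edge of that span, within a point of its end. Cut in two at their median reaction energy, -31.9 kcal/mol, these steps stand so: the more downhill half has its saddle points at a median of 16%, the other half at 17%: within a point of each other: in this class the two halves do not part; this step is of the less downhill half. Beside two other classes computed alike, from the most downhill on, each with its median reaction energy and the median of how far the bonds have come at its saddle points: this step's class, 44 steps: -31.9 kcal/mol, 16%; a hetero-Diels-Alder reaction of a heterodiene with an alkene, 153 steps: -28.7 kcal/mol, 36%; a retro-Diels-Alder loss of an alkene from a bicyclooctadiene to an arene, 108 steps: -5.2 kcal/mol, 51%. On a next step of this step's class allow for one point to either side of the class's median: eight of ten or more of its steps lie within that. On the same geometries the more reliable ωB97M-V/def2-TZVP gives this step a reaction energy of -39.3 kcal/mol. At ωB97M-V/def2-TZVP the median reaction energy for this step's class would be about -41 kcal/mol in place of -31.9 kcal/mol.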